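Which number do I quote as the barrier of this step, when one saddle point has several?

Take the ring of six reacting atoms in `C/[CH:6]=[CH:4]/[CH:3]=[CH:1]/Cl.CC(=O)OC[CH:5]=[O:2]>>CC(=O)OC[C@H:5]1[C@H:1](Cl)[CH:3]=[CH:4][C@H:6](C)[O:2]1`: going round, they are C1, C3, C4, C6, O2 and C5. C1 carries the chlorine, C6 carries the methyl group, and C5 is the aldehyde carbon that carries the acetoxymethyl group. Two bonds form, C1-C5 and C6-O2. C3-C4 rises to a double bond, and C1-C3, C4-C6 and C5-O2 each drop to a single bond. The step drawn here, read from left to right, is a hetero-Diels-Alder reaction of a diene with a heterodienophile. The transition state is exo, with acetoxymethyl as the reference group. How high does that saddle point stand? In which kind of energy, and counted from where?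

Let us fix a convention: the level is ωB97M-V/def2-TZVP//B3LYP-D3(BJ)/def2-SVP in the gas phase, the energies are given in electronic energy and a barrier is counted from the separated molecules, unless something else is named. On that footing the calculation arrives at a barrier of 21.0 kcal/mol at ωB97M-V/def2-TZVP//B3LYP-D3(BJ)/def2-SVP in the gas phase, in electronic energy, above the separated molecules.

Now walk along the kinds of energy, one rung at a time. The next rung carries a barrier of 23.4 kcal/mol at ωB97M-V/def2-TZVP//B3LYP-D3(BJ)/def2-SVP in the gas phase, in electronic energy with zero-point energy, above the separated molecules. The enthalpy of activation is the difference in enthalpy between the transition state and the starting point of the count. Its rung holds a barrier of 22.3 kcal/mol at ωB97M-V/def2-TZVP//B3LYP-D3(BJ)/def2-SVP in the gas phase, in enthalpy, above the separated molecules. Then comes a barrier of 37.7 kcal/mol at ωB97M-V/def2-TZVP//B3LYP-D3(BJ)/def2-SVP in the gas phase, in free energy (harmonic, 1 atm), above the separated molecules. Treating the low modes differently yields a barrier of 38.0 kcal/mol at ωB97M-V/def2-TZVP//B3LYP-D3(BJ)/def2-SVP in the gas phase, in free energy (low modes after Grimme, 1 atm), above the separated molecules. A change of standard state yields a barrier of 35.8 kcal/mol at ωB97M-V/def2-TZVP//B3LYP-D3(BJ)/def2-SVP in the gas phase, in free energy (harmonic, 1 M), above the separated molecules. With both changes in place, you have a barrier of 36.1 kcal/mol at ωB97M-V/def2-TZVP//B3LYP-D3(BJ)/def2-SVP in the gas phase, in free energy (low modes after Grimme, 1 M), above the separated molecules.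

So far, every count began at the separated molecules. The two partners also form a complex, a minimum at the reactant end of the path, and that gives the count another zero. From there, the computed climb is a barrier of 25.0 kcal/mol at ωB97M-V/def2-TZVP//B3LYP-D3(BJ)/def2-SVP in the gas phase, in electronic energy, above the complex of the two partners. The same zero carries a barrier of 30.1 kcal/mol at ωB97M-V/def2-TZVP//B3LYP-D3(BJ)/def2-SVP in the gas phase, in free energy (harmonic, 1 atm), above the complex of the two partners. How far apart do the two zeros lie? Counted from the complex of the two partners the barrier in electronic energy at B3LYP-D3(BJ)/def2-SVP in the gas phase is 7.3 kcal/mol higher than counted from the separated molecules. Keep basis-set superposition in mind: with a double-zeta basis, partners that sit close use each other's basis functions, so the complex and the saddle point both come out a few kcal/mol too low relative to the separated molecules.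

And where does the step lead? It ends with a -23.8 kcal/mol reaction energy at ωB97M-V/def2-TZVP//B3LYP-D3(BJ)/def2-SVP in the gas phase, in electronic energy, between the minima at the two ends of the path. The calculation also has a -19.4 kcal/mol reaction energy at B3LYP-D3(BJ)/def2-SVP in the gas phase, in electronic energy, between the minima at the two ends of the path.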